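In `Clc1cccc([C:9](=[CH2:8])[N-:6][N+:2]#[C:1]c2ccccc2)c1>>Clc1cccc([C:9]2=[N:6][N:2]=[C:1](c3ccccc3)[CH2:8]2)c1`, one bond has to be made, C1-C8, and none has to be broken outright: N6-C9, C1-N2 and C9-C8 change their order in the same step.

As drawn, from left to right, this step is a 1,5-electrocyclisation of an N-vinyl nitrile imine.

What does the reactant hold at its reacting atoms? It is an open chain of five atoms, running C8, C9, N6, N2, C1, with carbon at both ends. C8 is a methylene end, doubly bonded to C9. C9 is also bonded to N6 and bears a meta-chlorophenyl group. N6 carries the formal negative charge and N2 the formal positive charge. N2 is triply bonded to C1, and C1 bears an unsubstituted phenyl group.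

Which atoms have to meet? The two ends of the chain do, C1 and C8, and the new bond C1-C8 closes the chain on itself.

What becomes of the other bonds that change? C9-C8 drops to a single bond. N6-C9 rises to a double bond. C1-N2 goes from a triple bond in the reactant to a double bond in the product. N2 and N6 stay joined to each other, and both formal charges are gone.

What is new in the product? `Clc1cccc([C:9]2=[N:6][N:2]=[C:1](c3ccccc3)[CH2:8]2)c1` contains a five-membered ring with two adjacent nitrogen atoms. C8 is now a ring methylene group between C1 and C9, C1 still bears the phenyl group, and C9 still bears the meta-chlorophenyl group.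

On geometries from B3LYP-D3(BJ)/def2-SVP throughout: electronic energies in the gas phase, with barriers from the reactant at its lowest located minimum. Between B3LYP-D3(BJ)/def2-SVP and B3LYP-D3(BJ)/def2-TZVP this step's barrier moves by -1.1 kcal/mol: from 16.2 kcal/mol to 15.1 kcal/mol. Its class, 52 steps computed alike, has a median of -1.1 kcal/mol for that change, with eight of ten from -1.4 kcal/mol to -0.9 kcal/mol: this step lies inside that span. Add the class's median to a barrier at B3LYP-D3(BJ)/def2-SVP: in eight of ten or more of these steps the sum lay within 0.3 kcal/mol of the barrier at B3LYP-D3(BJ)/def2-TZVP; on a next step of the class allow for as much. For this step the sum is 15.1 kcal/mol and the barrier at B3LYP-D3(BJ)/def2-TZVP 15.1 kcal/mol: 0.0 kcal/mol apart, within the allowance; without the median added the miss is 1.1 kcal/mol; this step is itself among the 52 steps counted.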